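`CO/[CH:5]=[CH:7]/[CH:1]=[CH2:2].C[C:4](c1ccco1)=[S:6]`

The substituents on the reacting atoms can be read directly from the two molecules. In the four-carbon chain, C5 carries a methoxy group at one end, and C2 at the other end is an unsubstituted methylene, with C7 and C1 between them. In the partner, C4 carries a methyl group and a furan ring and is double-bonded to the sulfur atom S6. The reaction as drawn is `CO/[CH:5]=[CH:7]/[CH:1]=[CH2:2].C[C:4](c1ccco1)=[S:6]>>CO[C@@H:5]1[CH:7]=[CH:1][CH2:2][C@@:4](C)(c2ccco2)[S:6]1`. As drawn, from left to right, this step is a hetero-Diels-Alder reaction of a diene with a thiocarbonyl compound. Two bonds form, C2-C4 and C5-S6. C4-S6 drops to a single bond, C2-C1 and C7-C5 drop to single bonds, and C1-C7 rises to a double bond. The drawn product is a six-membered ring containing sulfur, with the methoxy group on C5, beside S6, while C4 keeps its methyl group and furan ring.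

The saddle point and the minima on both sides were optimised at B3LYP-D3(BJ)/def2-SVP in gas phase. At that saddle point the reacting atoms form a ring of six atoms, and the transition state is exo. Every other level here is a single point on those structures, and the discussion concerns this one saddle point alone. How high is the barrier at the level of the geometry? What reaction energy accompanies it? How far do both numbers differ from one level to the next?

Energies are given in electronic energy at B3LYP-D3(BJ)/def2-SVP in the gas phase and a barrier is counted from the separated molecules, unless something else is named. The calculation finds a 7.5 kcal/mol barrier at B3LYP-D3(BJ)/def2-SVP in the gas phase, in electronic energy, above the separated molecules. The step comes with a reaction energy of -25.7 kcal/mol at B3LYP-D3(BJ)/def2-SVP in the gas phase, in electronic energy, between the separate, relaxed molecules of the two sides.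

On the same structures, the step has a 19.0 kcal/mol barrier at B3LYP/6-31G(d)//B3LYP-D3(BJ)/def2-SVP in the gas phase, in electronic energy, above the separated molecules. Its reactants and product are separated by a reaction energy of -13.5 kcal/mol at B3LYP/6-31G(d)//B3LYP-D3(BJ)/def2-SVP in the gas phase, in electronic energy, between the separate, relaxed molecules of the two sides. With B3LYP-D3(BJ)/def2-SVP as the reference, B3LYP/6-31G(d)//B3LYP-D3(BJ)/def2-SVP gives a barrier, counted from the separated molecules, that is 11.5 kcal/mol higher, in electronic energy in the gas phase.

The same saddle point also carries a 7.9 kcal/mol barrier at B3LYP-D3(BJ)/6-31G(d)//B3LYP-D3(BJ)/def2-SVP in the gas phase, in electronic energy, above the separated molecules. Between reactants and product stands a reaction energy of -24.3 kcal/mol at B3LYP-D3(BJ)/6-31G(d)//B3LYP-D3(BJ)/def2-SVP in the gas phase, in electronic energy, between the separate, relaxed molecules of the two sides. With B3LYP-D3(BJ)/def2-SVP as the reference, B3LYP-D3(BJ)/6-31G(d)//B3LYP-D3(BJ)/def2-SVP moves the barrier, counted from the separated molecules, by no more than 0.4 kcal/mol, in electronic energy in the gas phase: the two values count as about the same.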